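Student: How far does the barrier of this elimination depend on the level at which it is evaluated?

Tutor: Begin with the ring in which the bonds change. At the saddle point the reacting atoms form a ring of eight atoms, and you can trace it through the reactant `[NH2:2][C:3](=[O:8])[CH2:9][O:4][CH:1]=[O:7]`: H2 sits on N2, N2 on C3, C3 carries O8 and is joined to C9, C9 is bound to O4, O4 to C1, and C1 carries O7. The whole step is `[NH2:2][C:3](=[O:8])[CH2:9][O:4][CH:1]=[O:7]>>[H]/[N:2]=[C:3]1\[O:8][CH2:9]1.[OH:7][CH:1]=[O:4]`. Two bonds form and two break. O8-C9 forms, which closes the three-membered ring of `[H]/[N:2]=[C:3]1/[CH2:9][O:8]1`. C9-O4 breaks, which releases the formate part. N2-H2 breaks and O7-H2 forms, so the hydrogen passes from the amide nitrogen to the formyl oxygen, and `[O:4]=[CH:1][OH:7]` leaves. Along with this, N2-C3 rises to a double bond and C3-O8 drops to a single bond; O4-C1 rises to a double bond and C1-O7 drops to a single bond.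

Now the questions. How high is the saddle point above the reactant minimum? What does each other level say on the same set of optimised structures, the saddle point and the minima on both sides? A convention comes before any energy: what follows is electronic energy at B3LYP-D3(BJ)/def2-SVP in the gas phase wherever nothing else is named, with each barrier counted from the minimum at the reactant end of the path.

For the climb itself, the optimisation yields a 49.1 kcal/mol barrier in electronic energy above the minimum at the reactant end of the path at B3LYP-D3(BJ)/def2-SVP in the gas phase. The product side of the path lies at a 42.6 kcal/mol reaction energy in electronic energy between the minima at the two ends of the path at B3LYP-D3(BJ)/def2-SVP in the gas phase.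

Take the single points in the order of their names, starting with the level that keeps the basis set. There the computed value is a 48.7 kcal/mol barrier in electronic energy above the minimum at the reactant end of the path at B3LYP/def2-SVP//B3LYP-D3(BJ)/def2-SVP in the gas phase. As for the shift, set against B3LYP-D3(BJ)/def2-SVP, B3LYP/def2-SVP//B3LYP-D3(BJ)/def2-SVP moves the barrier, counted from the minimum at the reactant end of the path, by 0.4 kcal/mol, which counts as about the same, both in electronic energy in the gas phase.

Next come the two levels with the other basis set. One of them has a 54.1 kcal/mol barrier in electronic energy above the minimum at the reactant end of the path at M06-2X/def2-TZVP//B3LYP-D3(BJ)/def2-SVP in the gas phase. Set against B3LYP-D3(BJ)/def2-SVP, M06-2X/def2-TZVP//B3LYP-D3(BJ)/def2-SVP raises the barrier, counted from the minimum at the reactant end of the path, by 5.0 kcal/mol, both in electronic energy in the gas phase. Its end-to-end energy is a 40.8 kcal/mol reaction energy in electronic energy between the minima at the two ends of the path at M06-2X/def2-TZVP//B3LYP-D3(BJ)/def2-SVP in the gas phase.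

The remaining level yields a 51.8 kcal/mol barrier in electronic energy above the minimum at the reactant end of the path at ωB97M-V/def2-TZVP//B3LYP-D3(BJ)/def2-SVP in the gas phase. Set against B3LYP-D3(BJ)/def2-SVP, ωB97M-V/def2-TZVP//B3LYP-D3(BJ)/def2-SVP raises the barrier, counted from the minimum at the reactant end of the path, by 2.7 kcal/mol, both in electronic energy in the gas phase.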